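`C[Si](C)(C)[N:7]=[N+:5]=[N-:1].COC(=O)C[C:9]#[CH:8]`

Start with the ring at the saddle point: the five reacting atoms N7, N5, N1, C9 and C8 of this reaction, `C[Si](C)(C)[N:7]=[N+:5]=[N-:1].COC(=O)C[C:9]#[CH:8]>>COC(=O)C[c:9]1[n:1][n:5][n:7]([Si](C)(C)C)[cH:8]1`.

As drawn, from left to right, this step is a 1,3-dipolar cycloaddition of an azide to an alkyne.

What can you read off the structures? N7 carries the trimethylsilyl group, and N5 stands between N7 and N1. C8 is the alkyne carbon that bears the hydrogen, and C9 carries the chain with the ester group. Which bonds must form? Two of them: N7-C8 is one new bond, and N1-C9 is the other.

Where do the geometries come from? The saddle point and the minima on both sides were optimised at B3LYP-D3(BJ)/def2-SVP, and every other level you meet in this case is a single point on those geometries. So two questions are open. How high is the barrier at each level? And how far does the number differ from level to level?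

The level is B3LYP-D3(BJ)/def2-SVP in the gas phase, the energies are given in electronic energy and a barrier is counted from the separated molecules, unless something else is named. At the geometry's own level, the calculation gives a barrier of 16.5 kcal/mol above the separated molecules, in electronic energy at B3LYP-D3(BJ)/def2-SVP in the gas phase. What do the single points give? The next one comes to a barrier of 22.4 kcal/mol above the separated molecules, in electronic energy at B3LYP/def2-SVP//B3LYP-D3(BJ)/def2-SVP in the gas phase. Then you have a barrier of 21.5 kcal/mol above the separated molecules, in electronic energy at M06-2X/6-311+G(d,p)//B3LYP-D3(BJ)/def2-SVP in the gas phase. Another single point yields a barrier of 21.7 kcal/mol above the separated molecules, in electronic energy at ωB97M-V/def2-TZVP//B3LYP-D3(BJ)/def2-SVP in the gas phase. The remaining one gives a barrier of 21.6 kcal/mol above the separated molecules, in electronic energy at ωB97X-D/6-311+G(d,p)//B3LYP-D3(BJ)/def2-SVP in the gas phase.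

And what about the two sides of the reaction? The geometry's own level gives a reaction energy of -70.4 kcal/mol between the separate, relaxed molecules of the two sides, in electronic energy at B3LYP-D3(BJ)/def2-SVP in the gas phase. Next stands a reaction energy of -64.0 kcal/mol between the separate, relaxed molecules of the two sides, in electronic energy at B3LYP/def2-SVP//B3LYP-D3(BJ)/def2-SVP in the gas phase. The single points continue with a reaction energy of -70.7 kcal/mol between the separate, relaxed molecules of the two sides, in electronic energy at M06-2X/6-311+G(d,p)//B3LYP-D3(BJ)/def2-SVP in the gas phase. Then you find a reaction energy of -70.4 kcal/mol between the separate, relaxed molecules of the two sides, in electronic energy at ωB97M-V/def2-TZVP//B3LYP-D3(BJ)/def2-SVP in the gas phase. The list closes with a reaction energy of -71.9 kcal/mol between the separate, relaxed molecules of the two sides, in electronic energy at ωB97X-D/6-311+G(d,p)//B3LYP-D3(BJ)/def2-SVP in the gas phase.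

Now go back to the barriers and set each one against the geometry's own level. How far does each stand from it? Take the levels in the order you have just met them. For the opening single point, with B3LYP-D3(BJ)/def2-SVP as the reference, B3LYP/def2-SVP//B3LYP-D3(BJ)/def2-SVP gives a barrier, counted from the separated molecules, that is 5.9 kcal/mol higher, in electronic energy in the gas phase. For the next, with B3LYP-D3(BJ)/def2-SVP as the reference, M06-2X/6-311+G(d,p)//B3LYP-D3(BJ)/def2-SVP gives a barrier, counted from the separated molecules, that is 5.0 kcal/mol higher, in electronic energy in the gas phase. Then, with B3LYP-D3(BJ)/def2-SVP as the reference, ωB97M-V/def2-TZVP//B3LYP-D3(BJ)/def2-SVP gives a barrier, counted from the separated molecules, that is 5.2 kcal/mol higher, in electronic energy in the gas phase. And for the remaining one, with B3LYP-D3(BJ)/def2-SVP as the reference, ωB97X-D/6-311+G(d,p)//B3LYP-D3(BJ)/def2-SVP gives a barrier, counted from the separated molecules, that is 5.1 kcal/mol higher, in electronic energy in the gas phase.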